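Start with what sits on the reacting atoms as drawn. The first partner, `[CH2-:3][N+:7]#[C:9]C`, has a methyl group on C9, and N7 stands next to C9 with a formal positive charge. Beyond N7 lies C3, a methylene carbon with a formal negative charge. The second partner, `C[C:6]#[C:4]c1ccc(Br)cc1`, has a methyl group on C6 and a bromophenyl ring on C4. C4 and C6 are joined by a triple bond. The whole change is `C[C:9]#[N+:7][CH2-:3].C[C:6]#[C:4]c1ccc(Br)cc1>>C[C:9]1=[N:7][CH2:3][C:4](c2ccc(Br)cc2)=[C:6]1C`. The new bonds are C9-C6 and C3-C4, and the triple bonds C6-C4 and C9-N7 each drop to a double bond. The product, `CC1=NCC(c2ccc(Br)cc2)=C1C`, holds a five-membered ring with one nitrogen in it.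

As drawn, from left to right, this step is a 1,3-dipolar cycloaddition of a nitrile ylide to an alkyne.

The forecaster reasoned that this dipole should be among the most reactive, with a very small gap between its frontier orbitals. It also reasoned that the dipole would need little distortion to reach the bonding geometry. The methyl on C9 would have to approach the methyl on C6 at some cost. The aryl ring on C4 would have to twist somewhat. The forecaster expected a barrier in the low range of very reactive dipoles, pushed up by the two groups on the alkyne. It expected a strongly negative reaction energy as well. The forecaster argued that two strong carbon-carbon sigma bonds would form at the expense of two pi bonds. It reasoned that the charge-separated partner would be quenched, and that the aryl ring would gain conjugation with the new double bond.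

Now for the calculation. For all that comes next, the level is ωB97M-V/def2-TZVP//B3LYP-D3(BJ)/def2-SVP in the gas phase and the energies are given in electronic energy, unless something else is named; a barrier is counted from the complex of the two partners. The climb from the complex comes out as a barrier of 13.9 kcal/mol in electronic energy above the complex of the two partners at ωB97M-V/def2-TZVP//B3LYP-D3(BJ)/def2-SVP in the gas phase. The blind forecast of 8.0 kcal/mol for the barrier in electronic energy above the complex of the two partners at ωB97M-V/def2-TZVP//B3LYP-D3(BJ)/def2-SVP in the gas phase was 5.9 kcal/mol too low.

A chemist planning a reaction usually wants more than the bare electronic figure, so take the other kinds of energy in turn. The first stop is a barrier of 13.8 kcal/mol in electronic energy with zero-point energy above the complex of the two partners at ωB97M-V/def2-TZVP//B3LYP-D3(BJ)/def2-SVP in the gas phase. Next comes a barrier of 13.1 kcal/mol in enthalpy above the complex of the two partners at ωB97M-V/def2-TZVP//B3LYP-D3(BJ)/def2-SVP in the gas phase. The calculation then arrives at a barrier of 15.6 kcal/mol in free energy (harmonic, 1 atm) above the complex of the two partners at ωB97M-V/def2-TZVP//B3LYP-D3(BJ)/def2-SVP in the gas phase. On the geometry's own footing, going from electronic energy to free energy (harmonic, 1 atm) at B3LYP-D3(BJ)/def2-SVP in the gas phase raises the barrier, counted from the complex of the two partners, by 1.7 kcal/mol. Treating the low modes differently gives a barrier of 14.9 kcal/mol in free energy (low modes after Grimme, 1 atm) above the complex of the two partners at ωB97M-V/def2-TZVP//B3LYP-D3(BJ)/def2-SVP in the gas phase.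

For a dissolved species, the standard state is the fixed reference concentration to which its free energy is referred. On that reference, the two treatments give a barrier of 15.6 kcal/mol in free energy (harmonic, 1 M) above the complex of the two partners at ωB97M-V/def2-TZVP//B3LYP-D3(BJ)/def2-SVP in the gas phase and a barrier of 14.9 kcal/mol in free energy (low modes after Grimme, 1 M) above the complex of the two partners at ωB97M-V/def2-TZVP//B3LYP-D3(BJ)/def2-SVP in the gas phase.

The same structures can also be scored with other methods. With the saddle point and the minima on both sides kept as optimised at B3LYP-D3(BJ)/def2-SVP, the barrier in electronic energy above the complex of the two partners in the gas phase comes to 12.1 kcal/mol at B3LYP-D3(BJ)/def2-SVP, 13.9 kcal/mol at M06-2X/def2-TZVP, 10.5 kcal/mol at PBE0-D3(BJ)/def2-SVP and 13.9 kcal/mol at ωB97M-V/def2-TZVP. Taken one at a time, in electronic energy in the gas phase, the change from B3LYP-D3(BJ)/def2-SVP to M06-2X/def2-TZVP//B3LYP-D3(BJ)/def2-SVP raises the barrier, counted from the complex of the two partners, by 1.8 kcal/mol. On the other side, in electronic energy in the gas phase, the change from B3LYP-D3(BJ)/def2-SVP to PBE0-D3(BJ)/def2-SVP//B3LYP-D3(BJ)/def2-SVP lowers the barrier, counted from the complex of the two partners, by 1.6 kcal/mol.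

That leaves where the step leads. The path closes on a -84.9 kcal/mol reaction energy in electronic energy between the minima at the two ends of the path at B3LYP-D3(BJ)/def2-SVP in the gas phase. It also comes out with a -90.4 kcal/mol reaction energy in electronic energy between the minima at the two ends of the path at ωB97M-V/def2-TZVP//B3LYP-D3(BJ)/def2-SVP in the gas phase. The blind forecast of -72.0 kcal/mol for the reaction energy in electronic energy between the minima at the two ends of the path at ωB97M-V/def2-TZVP//B3LYP-D3(BJ)/def2-SVP in the gas phase was 18.4 kcal/mol too high.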